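What do the drawn structures show? The methyl member is `C=[CH:1]O[C:9](C)=[C:8](N)[NH2:5]`, the hydrogen member `C=[CH:1]O[CH:9]=[C:8](N)[NH2:5]`. In both, an ether oxygen joins a vinyl group at C1 to the carbon C9, and C9 is doubly bonded to C8, which bears two amino groups. One of these holds N5 and H5. The whole step of the methyl member reads `C=[CH:1]O[C:9](C)=[C:8](N)[NH2:5]>>[H]/[N:5]=[C:8](\N)[C:9]1(C)O[C:1]1=C.[H][H]`.

Which bonds must change? C9-C1 forms and closes a three-membered ring with the oxygen. C1-H1 breaks, N5-H5 breaks, and H5-H1 forms to give dihydrogen. C9-C8 drops to a single bond, and C8-N5 rises to a double bond. The reacting atoms make up a ring of six at the saddle point.

Where does the one change sit? It is the group on C9, methyl or hydrogen, directly on an atom that receives a new bond.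

What would one expect from that? The forecaster reasoned that a methyl group would stabilise the reactant's double bond at C9, and that this stabilisation would be given up as the ring closes. It thought that the methyl group might also help C9 attack C1, but that this help should be small. The forecaster pictured C9 turning tetrahedral inside a small ring, where a methyl group would be pressed against its neighbours. The costs were expected to outweigh the help, so the hydrogen member should have the lower barrier, by a small gap.

How are the energies counted? Throughout, the level is B3LYP-D3/TZVP in the gas phase and the energies are given in electronic energy, unless something else is named; a barrier is counted from the reactant as the data set optimised it on its own. The energies are the RGD1 data set's own, at B3LYP-D3/TZVP; the set assigned each saddle point to its reaction with a trained classifier and reports no path followed from any of them at a DFT level; bond orders and charges are ours, at B3LYP-D3(BJ)/def2-SVP on the data set's geometries.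

What does the methyl group do to the barrier? The calculation finds that the barrier in electronic energy at B3LYP-D3/TZVP in the gas phase (above the reactant as the data set optimised it on its own) of the methyl member lies 2.4 kcal/mol below that of the hydrogen member. On the two barriers side by side: the blind forecast that the hydrogen member would have the lower barrier does not hold: the barrier in electronic energy at B3LYP-D3/TZVP in the gas phase (above the reactant as the data set optimised it on its own) for the methyl member, 85.3 kcal/mol, is lower than that for the hydrogen member, 87.7 kcal/mol. On the size of the gap: the blind forecast of 2.0 kcal/mol for the gap by which the hydrogen member would lie below the other, both barriers taken in electronic energy at B3LYP-D3/TZVP in the gas phase (above the reactant as the data set optimised it on its own), came out 4.4 kcal/mol too large.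

How far have the bonds come at each saddle point? Here bond orders are Wiberg bond orders in the IAO basis and charges are IAO charges, at B3LYP-D3(BJ)/def2-SVP on the data set's geometries. The varied group stands on C9. The bond to ask about is C9-C1. In the methyl member, C9-C1 is further along than H5-H1 at the transition state of the methyl member, and at the transition state of the methyl member, C1-H1 is less advanced than C9-C1. Likewise at the transition state of the methyl member, N5-H5 is less advanced than C9-C1, while C1-H1 and N5-H5 are about equally far along at the transition state of the methyl member. For the other member, at the transition state of the hydrogen member, H5-H1 is less advanced than C9-C1, and at the transition state of the hydrogen member, C1-H1 is less advanced than C9-C1. Also, at the transition state of the hydrogen member, C9-C1 is further along than N5-H5, and at the transition state of the hydrogen member, C1-H1 is further along than H5-H1.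

What do the two share? The calculation finds that the transition state is central in both members, and the two members are about the same in the share of its change in bond order that H5-H1 has made, the share of its change in bond order that C9-C1 has made, the share of its change in bond order that C1-H1 has made, the share of its change in bond order that N5-H5 has made, the charge on H1, the charge on C1, the charge on N5 and the charge on H5, all at the transition state.

What differs at the saddle point? On the substituted carbon, the charge on C9 at the transition state of the hydrogen member, 0.01 e, is more negative than that at the transition state of the methyl member, 0.16 e.

And the two sides of the step? The calculation finds that the reaction energy in electronic energy at B3LYP-D3/TZVP in the gas phase (between the molecules of the two sides, each as the data set optimised it on its own) for the methyl member, 33.8 kcal/mol, is lower than that for the hydrogen member, 36.7 kcal/mol.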